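`O=[c:5]1[nH:9][n:2][cH:1][nH:6]1`

Both members share a five-membered ring in which C5 carries the carbonyl oxygen and is bonded to two ring nitrogens, N9 and N6. N9 bears H9 and is joined to N2, N2 to C1, and C1 to N6, which has a hydrogen of its own. The hydrogen member is `O=[c:5]1[nH:6][cH:1][n:2][nH:9]1`, the methyl member `C[c:1]1[n:2][nH:9][c:5](=O)[nH:6]1`. The one change is the group on C1. In the drawn reaction, `O=[c:5]1[nH:9][n:2][cH:1][nH:6]1>>[H]/[N:6]=[CH:1]/[N:2]=[N:9]\[CH:5]=O`, H9 leaves N9 and goes to C5: N9-H9 breaks and C5-H9 forms. In the same step C5-N6 breaks, and the ring opens to a chain, `[H]/[N:6]=[CH:1]/[N:2]=[N:9]\[CH:5]=O` or `[H]/[N:6]=[C:1](C)/[N:2]=[N:9]\[CH:5]=O`. C1 itself neither gains nor gives up a bond as drawn. It sits next to N6, one end of the ring bond that breaks, and next to N2, the neighbour of the nitrogen that gives up H9.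

What does a methyl group at that position do to the barrier? Which of the three bonds, if any, differs at the saddle point?

On conventions, unless something else is named, an energy here is an electronic energy at ωB97M-V/def2-TZVP on geometries from B3LYP-D3(BJ)/def2-SVP in the gas phase, and a barrier is counted from the minimum at the reactant end of the path. At this level of theory, from the hydrogen member to the methyl member the barrier goes down by 2.3 kcal/mol, from 84.5 kcal/mol to 82.2 kcal/mol. The end points of the step are given as a reaction energy of 64.5 kcal/mol between the minima at the two ends of the path at ωB97M-V/def2-TZVP for the hydrogen member and a reaction energy of 63.5 kcal/mol for the methyl member. As to the position along the path, the calculation finds that the transition state is late in both members.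

C5-N6 is the bond closest to the varied group, and it is the one to ask about at the outset. For what comes next, bond orders are Wiberg bond orders in the IAO basis, at B3LYP-D3(BJ)/def2-SVP. In the calculation, C5-N6 has made 32% of its change in bond order at the transition state of the hydrogen member, and C5-N6 has made 28% of its change in bond order at the transition state of the methyl member. How does the ring opening stand against the hydrogen transfer within each member? For the parent ring the calculation gives that C5-H9 is further along than C5-N6 at the transition state of the hydrogen member, and at the transition state of the hydrogen member, C5-N6 is less advanced than N9-H9. With the methyl group in place, at the transition state of the methyl member, C5-H9 is further along than C5-N6, and at the transition state of the methyl member, C5-N6 is less advanced than N9-H9.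

Set side by side at this level, the two members are about the same in the C5-H9 distance, the C5-N6 distance, the share of its change in bond order that C5-H9 has made, the share of its change in bond order that N9-H9 has made and the share of its change in bond order that C5-N6 has made, all at the transition state. One distance remains, that between H9 and the nitrogen it leaves: the optimised geometries give that N9-H9 at the transition state of the methyl member, 1.71 Å, is shorter than that bond at the transition state of the hydrogen member, 1.76 Å.

What comes with the lower barrier in this pair?

In this pair the lower barrier in electronic energy above the minimum at the reactant end of the path at ωB97M-V/def2-TZVP//B3LYP-D3(BJ)/def2-SVP in the gas phase goes with the shorter N9-H9 distance at the transition state.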